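`C[N:8]1[C:1](=[O:2])[C:6](=O)[CH:5]=[C:9]1c1c(F)c(F)c(F)c(F)c1F`

Which bonds change in the step below, and what barrier does the calculation give for it? A methyl group sits on N8, a pentafluorophenyl group on C9 and a single hydrogen on C5 in the step as drawn, `C[N:8]1[C:1](=[O:2])[C:6](=O)[CH:5]=[C:9]1c1c(F)c(F)c(F)c(F)c1F>>C/[N:8]=[C:9](\c1c(F)c(F)c(F)c(F)c1F)[CH:5]=[C:6]=O.[C-:1]#[O+:2]`. The step drawn here, read from left to right, is a loss of carbon monoxide from a pyrrole-2,3-dione to an imidoylketene. The reactant holds a five-membered ring of one nitrogen and four carbons, running N8, C1, C6, C5, C9 and back to N8. C1 and C6 are neighbouring carbonyl carbons. C1 carries O2 and is joined to N8 and C6, and it bears nothing else. C6 carries the other oxygen and is joined to C5. The one carbon-carbon double bond of the ring lies between C5 and C9, and C9 is also bonded to N8. The five fluorines all stand on the aryl ring, and none of the bonds of that ring changes. Two ring bonds break, N8-C1 and C1-C6, and both of them belong to C1. This opens the ring and releases C1 with O2 as a separate molecule. C1-O2, a double bond in the reactant, rises to the triple bond of carbon monoxide, drawn with a formal negative charge on C1 and a formal positive charge on O2. N8-C9 rises to a double bond, C6-C5 rises to a double bond, and C5-C9 drops to a single bond. In the open-chain product C6 is the central carbon of a ketene, doubly bonded to C5 and to its oxygen, while C5 bears its hydrogen and C9 bears the pentafluorophenyl group beside the new double bond to the methyl-bearing N8. Geometries from B3LYP-D3(BJ)/def2-SVP; on them electronic energies in the gas phase, barriers from the reactant at its lowest located minimum. This step's barrier is 43.7 kcal/mol at B3LYP-D3(BJ)/def2-SVP and 38.8 kcal/mol at B3LYP-D3(BJ)/def2-TZVP: it moves by -4.9 kcal/mol. For that change the class's median is -5.1 kcal/mol over 125 steps computed alike; eight of ten lie between -5.6 kcal/mol and -4.6 kcal/mol; this step lies inside that span. Add the class's median to a barrier at B3LYP-D3(BJ)/def2-SVP: in eight of ten or more of these steps the sum lay within 0.5 kcal/mol of the barrier at B3LYP-D3(BJ)/def2-TZVP; on a next step of the class allow for as much. For this step the sum is 38.6 kcal/mol and the barrier at B3LYP-D3(BJ)/def2-TZVP 38.8 kcal/mol: 0.2 kcal/mol apart, within the allowance; without the median added the miss is 4.9 kcal/mol; this step is one of the 125 steps counted.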